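Which groups stand on the reacting atoms, and which stand next to them? The step as drawn is `C[Si](C)(C)[C:2]1=[C:8](C)[C:6](=O)[C:7](=[O:5])[O:1]1>>C[Si](C)(C)[C:2]([C:8](C)=[C:6]=O)=[O:1].[C-:7]#[O+:5]`. C2 carries the trimethylsilyl group, bound through its silicon atom, and C8 carries a methyl group. C6 carries an oxygen without a label by a double bond, and C7 carries O5 by a double bond. O1 has no group of its own: it is bonded to C2 and C7 alone.

What is the reactant, then? `C[C:8]1=[C:2]([Si](C)(C)C)[O:1][C:7](=[O:5])[C:6]1=O` is a five-membered ring of four carbons and one oxygen, running O1, C2, C8, C6, C7 and back to O1. C8-C2 is drawn as a double bond. C6 is a ketone carbon. C7 is the carbonyl carbon of a cyclic ester, with O1 as the ester oxygen, and the two carbonyl carbons stand side by side.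

What stands on the other side of the arrow? `CC(=C=O)C(=O)[Si](C)(C)C` is an open chain, and `[C-:7]#[O+:5]` is a molecule of two atoms, C7 and O5, drawn with a triple bond, a negative formal charge on C7 and a positive one on O5. As drawn, from left to right, this step is a loss of carbon monoxide from a furan-2,3-dione to an alpha-oxoketene.

Which bonds break, and which form? Two bonds break, O1-C7 and C7-C6, and both of them end at C7. These are the two bonds that hold C7 in the ring, so the ring opens and C7 departs with O5. No new bond forms between atoms that were apart.

Which of the remaining bonds change their order? O1-C2 rises to a double bond, which makes C2 a carbonyl carbon. C8-C2 drops to a single bond. C6-C8 rises to a double bond, so C8, C6 and the oxygen on C6 make up the ketene unit. C7-O5 rises to the triple bond of the departing molecule.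

Where do the groups end up? The trimethylsilyl group stays on C2, beside the new carbonyl oxygen O1. The methyl group stays on C8, the ketene carbon that is bonded to C2.

How high is the path between these ends, and how far have the two breaking bonds come at its saddle point?

Energies are electronic, at B3LYP-D3(BJ)/def2-SVP in the gas phase, counted from the minimum at the reactant end of the path; how far a bond has come means the share made of its change in Wiberg bond order between the path's two ends. 34.9 kcal/mol up to the saddle point, +25.4 kcal/mol from end to end of the path. The saddle point has O1-C7 at 2.11 Å (bond order 0.23) and C7-C6 at 2.18 Å (bond order 0.29).

73%: so far, on the mean, the two breaking bonds have come at the saddle point; over 158 steps of the class, computed alike, the median is 69%, and the middle eight tenths run from 65% to 74%: this step lies at the upper edge of that span, within a point of its end. Halved at the median of their reaction energies, +18.8 kcal/mol, these steps show a median of 67% at the saddle points of the less uphill half and of 72% in the other half: in this class the bonds have come less far at the saddle points of the less uphill steps; this step is of the more uphill half. Three classes computed alike, in the order of their median reaction energies, each with that median and with the median of how far the bonds have come at its saddle points: 273 steps of the kind a 1,3-dipolar cycloaddition of a nitrile imine to an alkene: -56.0 kcal/mol, 23%; 90 steps of the kind a [3,3]-sigmatropic rearrangement of an allylic imidate to an amide (the Overman type): -19.1 kcal/mol, 45%; this step's own class, 158 steps: +18.8 kcal/mol, 69%. Over the steps of this step's class the bond in O1-C7's place is the further along at the saddle point in 78 of every 100, the one in C7-C6's place in 0; in 22 the two are level or no call can be made; for this step no call can be made. On a next step of this step's class allow for 5 points to either side of the class's median: eight of ten or more of its steps lie within that; less far the less uphill that next step is.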